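`CO[B:2](OC)[CH2:8][CH:3]=[CH2:9].C[CH:6]=[O:7]`

Notes for later, structures before anything else. Reading the reacting atoms as drawn: boron B2 carries two methoxy groups and is bonded to the methylene carbon C8; C8 is bonded to C3, and C3 is double-bonded to the terminal methylene carbon C9. In the other molecule, acetaldehyde, the carbonyl carbon C6 carries a methyl group and a hydrogen, and its double bond goes to O7. Both molecules are neutral, and neither holds a ring. The reaction as drawn: `CO[B:2](OC)[CH2:8][CH:3]=[CH2:9].C[CH:6]=[O:7]>>CO[B:2](OC)[O:7][C@H:6](C)[CH2:9][CH:3]=[CH2:8]`. As drawn, from left to right, this step is an allylboration of an aldehyde.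

Now the bookkeeping, bond by bond. Two bonds form and one breaks. C9-C6 forms: the terminal alkene carbon of the chain attaches to the carbonyl carbon. B2-O7 forms: the carbonyl oxygen attaches to boron. C8-B2 breaks, so boron parts from the carbon that held it. Three further bonds change order in the same step: C3-C8 rises to a double bond, C9-C3 drops to a single bond, and O7-C6 drops to a single bond. The two methoxy groups on B2 and the methyl group on C6 come through untouched; none of their bonds changes. At the saddle point the reacting atoms B2, C8, C3, C9, C6 and O7 form a ring of six atoms, in a boat shape. What is new in the product: boron bears three oxygens and no carbon, C6 bears four different groups (hydrogen, methyl, O7 and C9) and is drawn as a stereocentre, and the chain ends in a new terminal alkene at C8.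

The geometries come from B3LYP-D3(BJ)/def2-SVP; the barriers, electronic energies in the gas phase, count from the separated molecules. This step's barrier reads 9.7 kcal/mol at M06-2X/def2-TZVP and 12.0 kcal/mol at ωB97M-V/def2-TZVP, a move by +2.3 kcal/mol. In its class, 56 steps computed alike, the same change comes to +2.2 kcal/mol in the median and to between +1.6 kcal/mol and +3.0 kcal/mol in eight of ten: this step lies inside that span. For a next step of this class computed alike: add the class's median to the barrier at M06-2X/def2-TZVP and allow for 0.8 kcal/mol: so near the sum came to the barrier at ωB97M-V/def2-TZVP in eight of ten or more of these steps. For this step too the sum came within the allowance: 11.9 kcal/mol, 0.1 kcal/mol from its barrier at ωB97M-V/def2-TZVP.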